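`O=c1o[c:9](-c2ccccc2)[cH:4][cH:5][cH:7]1.Cl[C:8]#[CH:6]>>O=C1O[C@@:9]2(c3ccccc3)[CH:4]=[CH:5][C@@H:7]1[CH:6]=[C:8]2Cl`

`O=c1o[c:9](-c2ccccc2)[cH:4][cH:5][cH:7]1.C[C:8]#[CH:6]>>C[C:8]1=[CH:6][C@H:7]2C(=O)O[C@:9]1(c1ccccc1)[CH:4]=[CH:5]2`

As drawn, from left to right, either reaction is a Diels-Alder reaction of a 2-pyrone with an alkyne.

Same in the chloro member and the methyl member: the pyrone. It is a six-membered ring with one ring oxygen bonded to a carbonyl carbon, a lactone, and the four remaining ring atoms run C9, C4, C5, C7. C9 stands next to the ring oxygen and carries a phenyl group. C7 stands next to the carbonyl carbon and carries a hydrogen, as do C4 and C5. The partner is a terminal alkyne in both members, with C6 and C8 joined by the triple bond and a hydrogen on C6.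

Two bonds form, C7-C6 and C9-C8, and nothing breaks as drawn. In the same step C5-C4 rises to a double bond, C7-C5 and C4-C9 drop to single bonds, and C6-C8 drops to a double bond.

The one changed group is the substituent on C8: a chlorine atom in the chloro member, a methyl group in the methyl member. C8 is one of the atoms that gains a new bond, so the group sits directly on a reacting atom.

Each product is a bridged bicycle with bridgeheads C9 and C7, linked by three two-atom bridges: the lactone unit, C4 and C5 with their double bond, and C6 and C8 with theirs. The changed group stays on C8, a double-bond carbon next to the phenyl-bearing C9.

The level B3LYP-D3(BJ)/def2-SVP and the gas phase apply to every barrier here; two barriers that lie 1.0 kcal/mol or less apart count as too close to call; both kinds of energy are computed on one set of geometries, optimised at B3LYP-D3(BJ)/def2-SVP, with the harmonic frequencies from there; either member's barrier starts from the separated molecules; the zero-point-corrected energy is the electronic energy plus the zero-point energy of the harmonic vibrations.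

The chloro member comes to a barrier of 18.6 kcal/mol in electronic energy, the methyl member to one of 20.2 kcal/mol: the chloro member has the lower barrier, by 1.6 kcal/mol.

The chloro member's barrier stands at 19.2 kcal/mol and the methyl member's at 21.3 kcal/mol in the zero-point-corrected energy: the two lie 2.1 kcal/mol apart, and the chloro member has the lower barrier.

From electronic energy to the zero-point-corrected energy the chloro member's barrier moves by +0.6 kcal/mol and the methyl member's by +1.1 kcal/mol; the gap, the methyl member's barrier less the chloro member's, goes from +1.6 kcal/mol to +2.1 kcal/mol: a move of 0.5 kcal/mol.

Taking the counted pairs of the class together, 533 pairs of 315 reactions, a gap moves by 0.2 kcal/mol in the median where a barrier moves by 0.7 kcal/mol (sizes alone), and by 0.3 kcal/mol or less in eight pairs of ten; where the gap is called in electronic energy, in 344 pairs, the order holds in the zero-point-corrected energy in 336, turns in none and is too close to call in 8; this pair is among those counted.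

With a further pair of the class in view, the gap in the zero-point-corrected energy is usually found within 0.3 kcal/mol of the gap in electronic energy; a barrier by itself moves by 0.7 kcal/mol in the median, at least twice as far as a gap (0.2 kcal/mol); none of these numbers says how accurate the harmonic treatment is.

This pair's own move of the gap, 0.5 kcal/mol, lies beyond the 0.3 kcal/mol that covers eight cases of ten; the order of the two holds, with the chloro member the lower in electronic energy as in the zero-point-corrected energy.

How often such an estimate holds was counted on some computed cases of the class; for further cases it may hold less often.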